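What could the forecaster see, and what not? It saw the two drawn molecules, the bonds that change, and the question asked; it saw no length, no energy and no bond order. The reaction as drawn is `C/[N+:9]([CH2-:5])=[CH:1]/C#N.C/[CH:3]=[CH:8]/C=O>>C[N:9]1[CH2:5][C@@H:3](C)[C@H:8](C=O)[C@H:1]1C#N`. Partner A is `[CH2-:5]/[N+:9](C)=[CH:1]\C#N`, which bears C1, C5 and N9, and partner B is `C/[CH:3]=[CH:8]/C=O`, which bears C3 and C8. In partner A the positively charged N9 stands between the methylene carbon C5 and C1, and C1 bears the cyano group. In partner B the formyl group hangs on C8 and a methyl group on C3. C1-C8 forms and C5-C3 forms, so a five-membered ring closes.

From the structures the forecaster reasoned that the two ends of partner A are unequal. It reasoned that the bare methylene end should be the one that reaches out more eagerly, and that the cyano group would make the other end less ready to bond. The forecaster thought that the formyl group would make the carbon with the methyl group the site open to attack. The methylene end was therefore expected to close in on that carbon sooner, and the second contact was expected to stay longer at the saddle point. For the barrier the forecaster argued that the cyano group should damp one partner while the formyl group should help the other, so that the climb from the complex should be easy. With both contacts still long, the forecaster concluded that the saddle point would come early.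

What has to be known at the outset is the geometry at the saddle point. For the contact at the methylene end, the optimised structure has C5-C3 at 2.24 Å at the transition state. On that distance, the forecast of 2.25 Å for C5-C3 is 0.01 Å longer than the calculated value and counts as a hit. The contact at the cyano-bearing carbon is the next thing to ask about, and here the saddle point shows C1-C8 at 2.71 Å. The forecast of 2.55 Å for C1-C8 is 0.16 Å shorter than the calculated value.

Do lengths alone say how far the bonds have come? A second yardstick is needed, and its definition comes with it: the charges are IAO charges and the bond orders are of Wiberg's kind, in the IAO basis, at B3LYP-D3(BJ)/def2-SVP. By that yardstick C5-C3 has made 31% of its change in bond order at the transition state, and C1-C8 has made 12% of its change in bond order. As to where the saddle point lies on the path, the blind forecast that the transition state would be early holds: the saddle point is early.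

How high is the climb, and counted from where? The convention has to be fixed before any value is named: unless something else is named, an energy here is an electronic energy at ωB97M-V/def2-TZVP on geometries from B3LYP-D3(BJ)/def2-SVP in the gas phase, and a barrier is counted from the complex of the two partners. Does the answer depend on the method chosen? Across the methods tried, the barrier in electronic energy above the complex of the two partners in the gas phase, always with the saddle point and the minima on both sides as optimised at B3LYP-D3(BJ)/def2-SVP, comes to 3.0 kcal/mol at B3LYP-D3(BJ)/def2-SVP, 4.2 kcal/mol at B3LYP/6-31G(d), 4.2 kcal/mol at B3LYP-D3(BJ)/def2-TZVP, 4.5 kcal/mol at ωB97X-D/def2-SVP and 5.1 kcal/mol at ωB97M-V/def2-TZVP. Set against the value at the end of that list, the blind forecast of 7.0 kcal/mol for the barrier in electronic energy above the complex of the two partners at ωB97M-V/def2-TZVP//B3LYP-D3(BJ)/def2-SVP in the gas phase lies 1.9 kcal/mol over the calculated value and counts as a hit.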